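Two molecules, one new ring: `c1coc(/[CH:7]=[CH:2]/[CH:4]=[CH2:1])c1.c1coc([CH:5]=[O:3])n1>>c1coc([C@@H:7]2[CH:2]=[CH:4][CH2:1][O:3][C@H:5]2c2ncco2)c1`. At first sight the forecaster reasoned that the furan ring would raise the nucleophilicity of the diene. As drawn, from left to right, this step is a hetero-Diels-Alder reaction of a diene with a heterodienophile. Partner A is `[CH2:1]=[CH:4]/[CH:2]=[CH:7]/c1ccco1`, which bears C1, C2, C4 and C7, and partner B is `[O:3]=[CH:5]c1ncco1`, which bears O3 and C5.

I read the drawing before anything else. The furan ring stands on C7. C1 is the open methylene end of the chain. C2 and C4 lie between those two ends. C5 is the carbonyl carbon, it bears the oxazole ring, and O3 is its oxygen. Two bonds form: C7-C5 and C1-O3. C5-O3 drops to a single bond. C7-C2 drops to a single bond, and so does C4-C1. C2-C4 rises to a double bond. The new ring of the product holds six atoms as drawn. O3 ends up bonded to C1 and C5. Both side rings survive as substituents, furan on C7 and oxazole on C5.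

Back to the forecaster. It reasoned that the oxazole ring would draw electron density away from C5. The forecaster pictured the diene pushing electrons toward C5. To the forecaster, C7-C5 would carry the bulk of the new bonding at the transition state. It reasoned that C1-O3 would form late, with oxygen as the more electronegative end. The forecaster expected a C7-C5 distance well on the way to a bond. It expected a C1-O3 distance that had hardly begun to close. The forecaster judged that the position of the transition state would be central overall. For the height, it reasoned that an aldehyde with no acid to activate it would face an electronic barrier. It thought the loss of freedom on association would add a further cost in free energy.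

That is the whole forecast. I turn to the calculation now, one question at a time. What kind of path is it? Along the path the bonds change in one stage.

I take the carbon-carbon bond next. The optimised saddle point has a C7-C5 distance of 2.22 Å at the transition state. The forecast of 2.05 Å for C7-C5 proved 0.17 Å too short. The closed ring then has a C7-C5 distance of 1.55 Å at the product end of the path.

Now the carbon-oxygen bond. At the saddle point I find a C1-O3 distance of 1.84 Å at the transition state. The forecast of 2.55 Å for C1-O3 proved 0.71 Å too long. The closed ring has a C1-O3 distance of 1.41 Å at the product end of the path.

How far have the bonds come? I want a number for that, so I fix the terms. Here by bond order is meant the Wiberg bond order in the IAO basis, by charge the IAO charge, at B3LYP-D3(BJ)/def2-SVP. For the two new bonds I find C7-C5 with a bond order of 0.35 at the transition state and C1-O3 with a bond order of 0.49. The three drawn double bonds come next, with C7-C2 with a bond order of 1.34, C4-C1 with a bond order of 1.34 and C5-O3 with a bond order of 1.38. The link inside the chain shows C2-C4 with a bond order of 1.49. C7-C5 stands at 37% of its change in bond order, and C1-O3 stands at 50% of its change in bond order. The forecast that C7-C5 would carry the bulk of the new bonding does not hold: C1-O3 is further along. On average the two forming bonds stand at 44% of their change in bond order, with a synchronicity of 0.85 at the transition state. The blind forecast that the transition state would be central holds: the transition state is central.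

I look at the frontier orbitals of each partner. Partner A has the HOMO of partner A at -5.5 eV at B3LYP-D3(BJ)/def2-SVP and the LUMO of partner A at -1.6 eV at B3LYP-D3(BJ)/def2-SVP. Partner B has the HOMO of partner B at -7.6 eV at B3LYP-D3(BJ)/def2-SVP and the LUMO of partner B at -2.3 eV at B3LYP-D3(BJ)/def2-SVP. Which pair lies closer? The gap from the HOMO of partner A to the LUMO of partner B at B3LYP-D3(BJ)/def2-SVP, 3.2 eV, is smaller than the gap from the HOMO of partner B to the LUMO of partner A at B3LYP-D3(BJ)/def2-SVP, 5.9 eV.

Then the flow of charge between the two molecules. Partner A has given up 0.21 e of charge at the transition state, and partner B has taken up 0.21 e of charge at the transition state.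

Energy comes last, and I settle the terms for it. Here energies are given in free energy (low modes after Grimme, 1 M) at ωB97M-V/def2-TZVP//B3LYP-D3(BJ)/def2-SVP in the gas phase and a barrier is counted from the separated molecules, unless something else is named. The step as a whole carries a -6.2 kcal/mol reaction energy in free energy (low modes after Grimme, 1 M) between the separate, relaxed molecules of the two sides at ωB97M-V/def2-TZVP//B3LYP-D3(BJ)/def2-SVP in the gas phase. Does a surrounding medium move the barrier? Going from the gas phase to the SMD (solvation model based on density) continuum model of acetonitrile at B3LYP-D3(BJ)/def2-SVP, in electronic energy, moves the barrier, counted from the separated molecules, by 0.4 kcal/mol: the two values count as about the same. Going from the gas phase to the SMD (solvation model based on density) continuum model of toluene at B3LYP-D3(BJ)/def2-SVP, in electronic energy, moves the barrier, counted from the separated molecules, by 0.9 kcal/mol: the two values count as about the same.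

One question is left: how high is the climb? The barrier in free energy (low modes after Grimme, 1 M) above the separated molecules in the gas phase, always with the saddle point and the minima on both sides as optimised at B3LYP-D3(BJ)/def2-SVP, comes to 34.0 kcal/mol at B3LYP-D3(BJ)/def2-SVP, 38.2 kcal/mol at B3LYP-D3(BJ)/def2-TZVP, 36.8 kcal/mol at M06-2X/6-311+G(d,p), 35.2 kcal/mol at PBE0-D3(BJ)/def2-TZVP and 38.8 kcal/mol at ωB97M-V/def2-TZVP. The blind forecast of 29.0 kcal/mol for the barrier in free energy (low modes after Grimme, 1 M) above the separated molecules at ωB97M-V/def2-TZVP//B3LYP-D3(BJ)/def2-SVP in the gas phase proved 9.8 kcal/mol too low.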